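`O=[C:6]=[CH:8]F.Clc1ccccc1[CH:9]=[O:2]`

Two bonds have to be made here: C8-C9 forms, and C6-O2 forms. To pay for them, C8-C6 drops to a single bond and C9-O2 drops to a single bond. I read this as a ketene meeting an aldehyde. The ketene's end carbon C8 bonds to the aldehyde carbon C9, and the ketene's central carbon C6 bonds to the aldehyde oxygen O2. Written out with labels for the fluoro member, the reaction is `O=[C:6]=[CH:8]F.Clc1ccccc1[CH:9]=[O:2]>>O=[C:6]1[C@H:8](F)[C@H:9](c2ccccc2Cl)[O:2]1`. The product, `O=[C:6]1[O:2][C@@H:9](c2ccccc2Cl)[C@H:8]1F`, holds a ring of four atoms, three carbons and one oxygen. The outer oxygen on C6 stays a carbonyl oxygen throughout, and C8 and C9 each end up with four different groups.

Every member uses the same aldehyde, `[O:2]=[CH:9]c1ccccc1Cl`, with its chlorine on the benzene ring, next to the ring carbon that holds C9. What changes is the group on C8. That group sits directly on a reacting atom, and the new bond C8-C9 forms right beside it. The four ketenes are `O=[C:6]=[CH:8]F` for fluoro, `O=[C:6]=[CH:8]Cl` for chloro, `O=[C:6]=[CH:8]Br` for bromo and `C[CH:8]=[C:6]=O` for methyl. As drawn, they fall into two groups. In the fluoro, chloro and bromo members a halogen is bonded to C8, beside one hydrogen. In the methyl member a carbon is bonded to C8, again beside one hydrogen. Seen from the aldehyde, the drawings are identical: the same C9 and the same O2 take up the new bonds. Seen from the ketene, C6 takes up the bond to oxygen in all four, and C8 takes up the bond to carbon.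

Anyone planning this chemistry wants three things from the calculation. How high is the climb for each ketene? What does the top of the climb look like? And what other quantity moves from member to member along with the climb?

Unless something else is named, an energy here is an electronic energy at ωB97M-V/def2-TZVP on geometries from B3LYP-D3(BJ)/def2-SVP in the gas phase, and a barrier is counted from the separated molecules. The calculation sets the four members out in rising order of the barrier in electronic energy above the separated molecules at ωB97M-V/def2-TZVP//B3LYP-D3(BJ)/def2-SVP in the gas phase: the fluoro member, 11.4 kcal/mol; the chloro member, 17.0 kcal/mol; the bromo member, 18.5 kcal/mol; the methyl member, 22.1 kcal/mol. Computed across the series, that comes to a range of 10.7 kcal/mol between the lowest and the highest value of the barrier in electronic energy above the separated molecules at ωB97M-V/def2-TZVP//B3LYP-D3(BJ)/def2-SVP in the gas phase in the series.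

Next, the top of the climb, where the structures can be compared directly. Two distances are worth watching at that point, one for each new bond. Take the oxygen side of the ring closure, the distance from C6 to O2. The optimised structures come out in rising order of the length of C6-O2 at the transition state: the bromo member, 1.71 Å, and the chloro member, 1.72 Å, and the methyl member, 1.74 Å, about the same; the fluoro member, 1.80 Å. The other new bond is C8-C9. Its distance in the calculation is C8-C9 at 2.46 Å at the transition state of the fluoro member, beside C8-C9 at 2.47 Å at the transition state of the chloro member. The remaining two ketenes give C8-C9 at 2.45 Å at the transition state of the bromo member and C8-C9 at 2.42 Å at the transition state of the methyl member.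

Distances alone leave open how much bonding has built up at that point. The bond orders are of Wiberg's kind, in the IAO basis, at B3LYP-D3(BJ)/def2-SVP. On that count, the transition state is early in all four members. In numbers, on average the two forming bonds stand at 29% of their change in bond order at the transition state of the fluoro member, and on average the two forming bonds stand at 34% of their change in bond order at the transition state of the chloro member. Turning to the remaining two ketenes, on average the two forming bonds stand at 35% of their change in bond order at the transition state of the bromo member, and on average the two forming bonds stand at 35% of their change in bond order at the transition state of the methyl member.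

How evenly do the two new bonds change? The four computed structures line up in rising order of the synchronicity at the transition state: the chloro member, 0.62, and the bromo member, 0.63, about the same; the fluoro member, 0.69, and the methyl member, 0.72, about the same. And which of the two new bonds has come further in the bromo and chloro members? C6-O2 is further along than C8-C9 at the transition state of the bromo member, and C6-O2 is further along than C8-C9 at the transition state of the chloro member.

Now the other end of the reaction, the ring products. The calculation arranges the four ring closures in rising order of the reaction energy in electronic energy between the separate, relaxed molecules of the two sides at ωB97M-V/def2-TZVP//B3LYP-D3(BJ)/def2-SVP in the gas phase: the fluoro member, -44.2 kcal/mol; the chloro member, -37.3 kcal/mol; the bromo member, -35.9 kcal/mol, and the methyl member, -34.9 kcal/mol, about the same. Does the reaction energy go along with the barrier here?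

Among the four members, in every pair that differs in both, the lower barrier in electronic energy above the separated molecules at ωB97M-V/def2-TZVP//B3LYP-D3(BJ)/def2-SVP in the gas phase goes with the lower reaction energy between the separate, relaxed molecules of the two sides; in one further pair the barrier differs though the reaction energy does not.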